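`C[CH2:7][OH:8].FC(F)[C:2](c1ccco1)=[O:9]>>C[CH:7]=[O:8].FC(F)[C@H:2](c1ccco1)[OH:9]`

`C[CH2:7][OH:8].COc1ccccc1[C:2](C(F)F)=[O:9]>>C[CH:7]=[O:8].COc1ccccc1[C@H:2](C(F)F)[OH:9]`

The two reactions shown share their class: either one, taken from left to right as drawn, is an uncatalysed transfer of two hydrogens from an alcohol to a carbonyl group.

Ethanol stands on the left-hand side of both reactions and acetaldehyde on the right-hand side. The second molecule on the left-hand side is in each case a ketone: its carbonyl carbon C2 is double-bonded to O9 and carries a difluoromethyl group. The second molecule on the right-hand side is in each case a secondary alcohol, with C2 bearing the former H7 and the hydroxyl group of O9 and the former H8. The right-hand side has two bonds that the left-hand side lacks, H7-C2 and H8-O9. Two bonds of ethanol are gone, H7-C7 and O8-H8. C7-O8 rises to a double bond, and C2-O9 drops to a single bond. The one group that is changed is the ring on C2. In the 2-furyl member it is a five-membered ring with one ring oxygen, bonded to C2 through the ring carbon next to that oxygen. In the 2-methoxyphenyl member it is a benzene ring bonded to C2, with a methoxy group on the adjacent ring carbon. On both sides of each reaction, this group sits directly on C2, an atom whose bonds change. It stands in the molecule that holds C2 and O9, apart from the molecule that holds C7 and O8.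

A difference of 1.0 kcal/mol or less is too close to call; above that, the lower reaction energy is the more negative or less positive one; the same structures, those optimised at B3LYP-D3(BJ)/def2-SVP, are used at both levels; either member's reaction energy is a difference between the separate, relaxed molecules of the two sides: right-hand side less left-hand side; what is compared throughout is the electronic reaction energy in the gas phase. The 2-furyl member has a reaction energy of 0.2 kcal/mol at B3LYP/def2-SVP, the 2-methoxyphenyl member one of -3.3 kcal/mol: a difference of 3.5 kcal/mol, and the 2-methoxyphenyl member lies lower. The 2-furyl member's reaction energy at B3LYP-D3(BJ)/def2-SVP amounts to -0.3 kcal/mol, the 2-methoxyphenyl member's to -4.2 kcal/mol: the 2-methoxyphenyl member is lower in reaction energy by 3.9 kcal/mol. On paper, the 2-methoxyphenyl member's reaction forwards and the 2-furyl member's backwards add up to an exchange, whose energy is the 2-methoxyphenyl member's reaction energy less the 2-furyl member's. Putting B3LYP-D3(BJ)/def2-SVP in place of B3LYP/def2-SVP shifts the 2-furyl member's reaction energy by -0.5 kcal/mol and the 2-methoxyphenyl member's by -0.9 kcal/mol; with its sign, the difference is -3.5 kcal/mol before and -3.9 kcal/mol after the change, 0.4 kcal/mol apart. From 225 reactions of this class 249 pairs were formed and counted: the median shift of a reaction energy is 0.6 kcal/mol in size, the median change of a difference 0.2 kcal/mol; eight in ten differences change by 0.4 kcal/mol or less; of 162 pairs with a lower member at B3LYP/def2-SVP, that member is still the lower at B3LYP-D3(BJ)/def2-SVP in 152, the other one in none, and the call is too close in 10; this pair is part of that count. For a pair of the class that was not counted, no correction is applied: the difference at B3LYP/def2-SVP is taken over at B3LYP-D3(BJ)/def2-SVP, and eight times out of ten that misses by 0.4 kcal/mol or less; of the 162 ranked pairs the ranking survives in 152; single reaction energies are shifted at least twice as much, 0.6 kcal/mol against 0.2 kcal/mol in the median; the counts compare one setting with the other and give no verdict on either level. In this pair the difference changes by 0.4 kcal/mol, within the rule's 0.4 kcal/mol; and the 2-methoxyphenyl member keeps the lower reaction energy from B3LYP/def2-SVP to B3LYP-D3(BJ)/def2-SVP.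

How often such an estimate holds was counted on some computed cases of the class; for further cases it may hold less often.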